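`C[C@:8]12C[C@@H](C=O)[C@H:9]([CH:6]=[N:5]1)[N:7]=[N:2]2>>C[C:8]1=[N:5][CH:6]=[CH:9][C@H](C=O)C1.[N:7]#[N:2]`

`C[C@@:8]12CC[C@@H:9]([CH:6]=[N:5]1)[N:7]=[N:2]2>>C[C:8]1=[N:5][CH:6]=[CH:9]CC1.[N:7]#[N:2]`

Taken from left to right as drawn, each of the two reactions is a retro-Diels-Alder loss of dinitrogen from the bridged adduct of an azine and an alkene or allene.

The single change between the two structures is one group: the formyl member carries a formyl group on a ring carbon where the hydrogen member carries a hydrogen atom. On the left-hand side of each reaction stands one bridged bicyclic molecule with the bridgehead atoms C8, which bears a methyl group, and C9. Three two-atom bridges join these bridgeheads: N5 with C6, N2 with N7, and a pair of ring carbons, one bonded to C8 and one bonded to C9. On the right-hand side stand two molecules: a six-membered ring of C8, N5, C6, C9 and the same two ring carbons, and dinitrogen, made up of N2 and N7. In both members C8-N2 breaks and N7-C9 breaks. C8-N5 rises to a double bond, C9-C6 rises to a double bond, C6-N5 drops to a single bond, and N2-N7 rises to a triple bond. On each side the formyl group stands on the ring carbon bonded to C9: next to C9, and two bonds away from C8.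

Reaction energies are ranked with their signs, the more negative being the lower, and not ranked at 1.0 kcal/mol or less apart; the structures of reactants and products were optimised once, in the gas phase, and both media use them; only the medium changes; the reaction energies stay electronic and at B3LYP-D3(BJ)/def2-SVP; for both members the reaction energy is taken between the separate, relaxed molecules of the two sides, right-hand side less left-hand side.

In the gas phase the formyl member shows a reaction energy of -33.8 kcal/mol, the hydrogen member one of -31.6 kcal/mol; the two differ by 2.2 kcal/mol, with the formyl member the lower.

The reaction energies in a conductor-like polarizable continuum model of toluene are -32.2 kcal/mol (the formyl member) and -30.1 kcal/mol (the hydrogen member): the formyl member is lower in reaction energy by 2.1 kcal/mol.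

Run the hydrogen member's reaction forwards and the formyl member's backwards, on paper: the energy of that exchange is the hydrogen member's reaction energy less the formyl member's.

Between the gas phase and the conductor-like model of toluene the shifts in reaction energy are +1.6 kcal/mol for the formyl member, +1.5 kcal/mol for the hydrogen member; with its sign, the difference is +2.2 kcal/mol before and +2.1 kcal/mol after the change, 0.1 kcal/mol apart.

From 385 reactions of this class 416 pairs were formed and counted: this change of medium shifts a reaction energy by 1.3 kcal/mol and the difference within a pair by 0.2 kcal/mol, median sizes; in eight pairs out of ten the difference changes by at most 0.4 kcal/mol; ranking is possible in the gas phase for 191 pairs: in the conductor-like model of toluene the ranking comes out the same in 179, opposite in none, too close to call in 12; this pair was itself counted for the class.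

Given a further pair from this class, no correction is applied: the difference in the gas phase is taken over in the conductor-like model of toluene, and eight times out of ten that misses by 0.4 kcal/mol or less; in 179 of the 191 ranked pairs the lower member stays the same; one reaction energy alone shifts by 1.3 kcal/mol in the median, at least double the 0.2 kcal/mol of a difference; the accuracy of the continuum model is not what these counts test.

This pair: a change of 0.1 kcal/mol in the difference, within the 0.4 kcal/mol that covers eight pairs in ten; in the gas phase as in the conductor-like model of toluene, the lower reaction energy belongs to the formyl member.

How often such an estimate holds was counted on some computed cases of the class; for further cases it may hold less often.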